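`c1cc([C:6]([O:7][CH2:1][CH:5]=[CH2:9])=[CH2:3])co1`

Six atoms carry everything that changes here, and at the transition state they form a ring of six: C3, C6, O7, C1, C5 and C9, in the shape the calculation finds as a boat. In the reactant `c1cc([C:6]([O:7][CH2:1][CH:5]=[CH2:9])=[CH2:3])co1` these atoms make an open chain. C3 is a terminal methylene joined by a double bond to C6, C6 holds the furan ring and O7, O7 is tied to the methylene C1, and C1 continues through C5 to the second terminal methylene, C9. The two ends of the chain, C3 and C9, are unbonded.

What does the product ask of this chain? In `c1cc([C:6](=[O:7])[CH2:3][CH2:9][CH:5]=[CH2:1])co1` the bond C3-C9 forms and the bond O7-C1 breaks. Around them the drawn bonds shift by one place. C6-O7 rises to a double bond and becomes the ketone carbonyl. C1-C5 rises to a double bond and becomes the new terminal alkene. C3-C6 drops to a single bond, and C5-C9 drops to a single bond as well. The furan ring is the same on both sides.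

Three things are open. How do the two ends of the chain stand at the start of the stretch in which the bonds change, and what is the energy there? Where in that stretch does the transition state lie, and how high? Do all the changes belong to one stage?

Two conventions come first: by bond order is meant the Wiberg bond order in the IAO basis, and energies are given in electronic energy at B3LYP-D3(BJ)/def2-SVP in the gas phase, unless something else is named, and a barrier is counted from the minimum at the reactant end of the path.

Look at the gap between the two methylene ends and at the ether bond beside it: at 4% of the stretch of the path in which the bonds change the electronic energy at B3LYP-D3(BJ)/def2-SVP in the gas phase is 15.0 kcal/mol above the minimum at the reactant end of the path, with C3-C9 at 2.73 Å (bond order 0.04), O7-C1 at 1.50 Å (0.86).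

The next thing to look for is the top of the path. According to the calculation, the transition state lies at 41% of the stretch of the path in which the bonds change. Its geometry is that of the point there: at 41% of the stretch of the path in which the bonds change the electronic energy at B3LYP-D3(BJ)/def2-SVP in the gas phase is 28.2 kcal/mol above the minimum at the reactant end of the path, with C3-C9 at 2.40 Å (bond order 0.30), O7-C1 at 1.94 Å (0.42). Judged by how far the bond changes have come, the transition state is central.

How high is that top? The path itself has a 28.2 kcal/mol barrier in electronic energy above the minimum at the reactant end of the path at B3LYP-D3(BJ)/def2-SVP in the gas phase. A single-point energy on the same geometries yields a 33.5 kcal/mol barrier in electronic energy above the minimum at the reactant end of the path at ωB97M-V/def2-TZVP//B3LYP-D3(BJ)/def2-SVP in the gas phase.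

How do the forming and the breaking bond compare at the top? In the computed bond orders, at the transition state, C3-C9 is less advanced than O7-C1. Each bond also has its own midpoint on the path. For the ether bond, O7-C1 reaches half of its change at 38% of the stretch of the path in which the bonds change. For the carbon-carbon bond, C3-C9 reaches half of its change at 56% of that stretch.

Is there any pause between the changes? The computed path says that along the path the bonds change in one stage.

What remains is the far end of the stretch, where the same two distances are worth reading once again, now with the ketone and the new alkene in place of the enol ether: at 97% of the stretch of the path in which the bonds change the electronic energy at B3LYP-D3(BJ)/def2-SVP in the gas phase is 1.7 kcal/mol below the minimum at the reactant end of the path, with C3-C9 at 1.68 Å (bond order 0.91), O7-C1 at 2.42 Å (0.03).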